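What could the forecaster see? It could see the structures, the bonds that change, the level, the medium and what was asked; it could see no number of the calculation. The step as drawn is `FC(F)(F)[C:7]([O:8][C@H:9](c1cccnc1)[CH:1]=[CH2:4])=[NH:6]>>FC(F)(F)[C:7](=[O:8])[NH:6][CH2:4]/[CH:1]=[CH:9]\c1cccnc1`.

What do the drawings say? On the left, O8 bridges C7 and C9. C7 bears the trifluoromethyl group and a double bond to N6, which carries one hydrogen. C9 bears a pyridine ring, one hydrogen and C1, and C1 is double-bonded to C4. The six atoms N6, C7, O8, C9, C1 and C4 thus run in a chain. N6-C4 forms and O8-C9 breaks. C7-O8 rises to a double bond, and so does C9-C1. N6-C7 drops to a single bond, and so does C1-C4.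

As drawn, from left to right, this step is a [3,3]-sigmatropic rearrangement of an allylic imidate to an amide (the Overman type).

How hard should this step be? The forecaster reasoned that it would need heating in the absence of a metal catalyst. It guessed a barrier in free energy from that.

How long should the two reacting bonds be at the saddle point? The forecaster reasoned that the pyridine ring on C9 would stabilise positive and radical character there as O8-C9 stretched. It expected a somewhat dissociative transition state. It expected O8-C9, the breaking bond, to be longer than N6-C4, the forming bond.

What should the transition state look like? The forecaster reasoned that bond breaking would have advanced by roughly the same fraction as bond forming. It concluded that the transition state would be central rather than early or late.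

Now the calculation, and the breaking bond. The path opens with O8-C9 at 1.45 Å at the reactant end of the path. At the saddle point, where the reacting atoms form a ring of six atoms in a chair, the optimised structure has O8-C9 at 2.04 Å at the transition state. The forecast of 2.20 Å for O8-C9 came out 0.16 Å too long.

And the forming bond? The product carries N6-C4 at 1.45 Å at the product end of the path. The saddle point holds N6-C4 at 2.32 Å at the transition state. The forecast of 2.05 Å for N6-C4 came out 0.27 Å too short.

Bond orders come next: by bond order is meant the Wiberg bond order in the IAO basis, by charge the IAO charge, at B3LYP-D3(BJ)/def2-SVP. How far has each bond come? The computed structure has O8-C9 with a bond order of 0.32 at the transition state and N6-C4 with a bond order of 0.24. Around C7 it has C7-O8 with a bond order of 1.38 and N6-C7 with a bond order of 1.57. Around C1 it has C9-C1 with a bond order of 1.34 and C1-C4 with a bond order of 1.58. O8-C9 stands at 63% of its change in bond order, while N6-C4 stands at 24% of its change in bond order. Bond breaking has thus advanced further than bond forming, whereas the forecaster had expected roughly the same fraction for both. The two forming and breaking bonds have made 44% of their change in bond order on average, with a synchronicity of 0.55 at the transition state. The blind forecast that the transition state would be central holds: this is a central transition state.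

What of the sequence? The path has a single stage, and along the path O8-C9 changes before N6-C4.

What remains is the energy. Unless the sentence names something else, read every energy as free energy (low modes after Grimme, 1 atm) at ωB97M-V/def2-TZVP on geometries from B3LYP-D3(BJ)/def2-SVP in the gas phase and every barrier as measured from the minimum at the reactant end of the path. The step comes with a reaction energy that comes to -16.7 kcal/mol between the minima at the two ends of the path, in free energy (low modes after Grimme, 1 atm) at ωB97M-V/def2-TZVP//B3LYP-D3(BJ)/def2-SVP in the gas phase. How high is the climb? One set of structures, the saddle point and the minima on both sides as optimised at B3LYP-D3(BJ)/def2-SVP, gives a barrier in free energy (low modes after Grimme, 1 atm) above the minimum at the reactant end of the path in the gas phase of 28.5 kcal/mol at B3LYP-D3(BJ)/def2-SVP, 31.1 kcal/mol at B3LYP/6-31G(d), 28.3 kcal/mol at B3LYP-D3(BJ)/def2-TZVP, 32.8 kcal/mol at PBE0-D3(BJ)/def2-TZVP and 35.5 kcal/mol at ωB97M-V/def2-TZVP. The blind forecast of 28.0 kcal/mol for the barrier in free energy (low modes after Grimme, 1 atm) above the minimum at the reactant end of the path at ωB97M-V/def2-TZVP//B3LYP-D3(BJ)/def2-SVP in the gas phase came out 7.5 kcal/mol too low.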